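Look at what sits on the reacting atoms of `O=[C:6](O)[NH2:3].N[N:9]=[C:8]=O>>N[N:9]([C:8](=O)[NH2:3])[C:6](=O)O`. In the carbamic acid `[NH2:3][C:6](=O)O`, C6 carries a carbonyl oxygen, a hydroxyl group and the amino nitrogen N3. In the isocyanate `N[N:9]=[C:8]=O`, C8 carries a carbonyl oxygen and is double-bonded to N9, and N9 carries an amino group of its own. Its class: steps of two public data sets, computed anew, in which bonds between the same elements form, break and change their order in the same pattern. Four atoms take part: N3 and C6 from the acid, N9 and C8 from the isocyanate. As drawn, two bonds form and one breaks. The new bond N3-C8 puts the amino nitrogen of the acid on the central carbon of the isocyanate. The new bond C6-N9 puts the carbon of the acid on the inner nitrogen of the isocyanate. The bond C6-N3 breaks, which takes the amino group off the carbon that held it in the acid. N9-C8 drops to a single bond. As drawn, both carbonyl oxygens stay double-bonded to their carbons, the hydroxyl group stays on C6, and the amino group stays on N9. N3 keeps its two hydrogens, and no hydrogen changes place anywhere in the drawing. At the saddle point the reacting atoms form a ring of four atoms: N3, C8, N9 and C6. The two molecules join into one, with nothing split off. The product `[NH2:3][C:8](=O)[N:9](N)[C:6](=O)O` has N9 bearing three groups: its amino group, the carbonyl carbon C8, now carrying N3, and the carbon C6, still with its hydroxyl group. Gas phase, electronic energies, barriers from the separated molecules; the geometries come from B3LYP-D3(BJ)/def2-SVP. From M06-2X/def2-TZVP to ωB97M-V/def2-TZVP this step's barrier goes from 29.4 kcal/mol to 28.2 kcal/mol: by -1.2 kcal/mol. In its class, 106 steps computed alike, the same change comes to -0.8 kcal/mol in the median and to between -1.7 kcal/mol and 0.0 kcal/mol in eight of ten: this step lies inside that span. A next step of this class computed alike: its barrier at M06-2X/def2-TZVP plus the class's median, give or take 0.9 kcal/mol, is what to expect at ωB97M-V/def2-TZVP: it held in eight of ten or more of these steps. For this step too the sum came within the allowance: 28.6 kcal/mol, 0.4 kcal/mol from its barrier at ωB97M-V/def2-TZVP; without the median added the miss is 1.2 kcal/mol; this step is itself among the 106 steps counted.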